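How do I read this step from its structures, and how far does its barrier depend on the kind of calculation?

Start with the drawing, where the groups on the reacting atoms can be read off: `O=c1o[cH:5][cH:4][cH:9][cH:1]1.CC(C)/[CH:6]=[CH:2]/C>>CC(C)[C@H:6]1[C@H:5]2OC(=O)[C@H:1]([CH:9]=[CH:4]2)[C@@H:2]1C`.

As drawn, from left to right, this step is a Diels-Alder reaction of a 2-pyrone with an alkene.

In the pyrone, C5 is bonded to the ring oxygen and C1 to the carbonyl carbon. C4 and C9 complete the ring between them, with C4 joined to C5 and C9 joined to C1. Each of these four ring carbons bears one hydrogen. The alkene has C6 and C2 as its double-bond carbons, drawn trans: C6 bears an isopropyl group and C2 a methyl group, and each also bears one hydrogen.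

Two bonds form: C1-C2 and C5-C6. C2-C6 drops to a single bond, as do C1-C9 and C4-C5, and C9-C4 rises to a double bond.

The product holds a new six-membered carbon ring. Across it runs the bridge of oxygen and carbonyl carbon from C5 to C1. C1, C2, C5 and C6 are now saturated ring carbons, each bearing one hydrogen.

Barriers from the separated molecules, in electronic energy, in the gas phase, on geometries optimised at B3LYP-D3(BJ)/def2-SVP. -12.9 kcal/mol: by so much this step's barrier moves from B3LYP/def2-SVP, 31.2 kcal/mol, to B3LYP-D3(BJ)/def2-SVP, 18.3 kcal/mol. Among the 180 steps of its class computed alike the median move is -12.4 kcal/mol; between -13.5 kcal/mol and -11.0 kcal/mol lie eight of ten: this step lies inside that span. For a next step computed alike expect the barrier at B3LYP-D3(BJ)/def2-SVP within 1.4 kcal/mol of its barrier at B3LYP/def2-SVP plus the class's median: the sum lay that near in eight of ten or more of the steps counted. Taken as it is, this step's barrier at B3LYP/def2-SVP misses the one at B3LYP-D3(BJ)/def2-SVP by 12.9 kcal/mol; with the median added the sum reads 18.8 kcal/mol and misses by 0.5 kcal/mol: within the allowance. This step is one of the 180 steps counted.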